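`C/[C:2](=[N:4]/[CH:9](O)[CH3:5])[NH2:3]`

Let us start with what is drawn on the board. C9 carries a hydroxyl group, a hydrogen and the methyl carbon C5, and it is bonded to N4. N4 is double-bonded to C2. C2 carries a second methyl group and the amino nitrogen N3, and H3 is one of the two hydrogens on N3. We write the step out in full: `C/[C:2](=[N:4]/[CH:9](O)[CH3:5])[NH2:3]>>[H]/[N:3]=[C:2](C)/[N:4]=[CH:9]\O.[CH4:5]`.

C5 leaves C9 and picks up H3 from N3, so methane departs. C5-H3 forms, N3-H3 breaks and C9-C5 breaks. Along the chain, C2-N3 rises to a double bond, C9-N4 rises to a double bond and C2-N4 drops to a single bond. The reacting atoms form a ring of six atoms in the transition state.

We take up first the reasoning of a forecaster who saw only the structures. The forecaster reasoned that a methyl group would be a very poor partner for this transfer. It reasoned that the methyl carbon would have no way to stabilize partial negative or radical character while it waited for H3. The forecaster thought that nothing would compensate for breaking an unactivated carbon-carbon bond, and it expected a barrier above those of ordinary hydrogen shifts. The forecaster argued that the methyl would have to leave before it could accept a hydrogen. N3-H3 should therefore be the earlier of the two bonds to H3 to change, and C5-H3 should form only at the very end. The transition state should then look like the products and lie late. The path should run in two stages through a single transition state: carbon-carbon stretching first and hydrogen transfer second.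

Now we walk the path. What follows is electronic energy at B3LYP-D3(BJ)/def2-SVP in the gas phase wherever nothing else is named, with each barrier counted from the minimum at the reactant end of the path. The bond orders are of Wiberg's kind, in the IAO basis. We keep our eyes on C5-H3, N3-H3 and C9-C5. 49% into the stretch of the path in which the bonds change, the electronic energy at B3LYP-D3(BJ)/def2-SVP in the gas phase stands at 58.4 kcal/mol above the minimum at the reactant end of the path; C5-H3 is 1.60 Å long (bond order 0.25), N3-H3 is 1.14 Å long (0.64), C9-C5 is 2.32 Å long (0.40).

Where does the transition state lie? The transition state lies at 54% of the stretch of the path in which the bonds change. On its position, the blind forecast that the transition state would be late does not hold: judged by how far the bond changes have come, the transition state is central.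

How high does it stand? The calculation has a 59.5 kcal/mol barrier in electronic energy above the minimum at the reactant end of the path at B3LYP-D3(BJ)/def2-SVP in the gas phase. Beside it stands a 65.4 kcal/mol barrier in electronic energy above the minimum at the reactant end of the path at ωB97M-V/def2-TZVP//B3LYP-D3(BJ)/def2-SVP in the gas phase. The blind forecast of 70.0 kcal/mol for the barrier in electronic energy above the minimum at the reactant end of the path at B3LYP-D3(BJ)/def2-SVP in the gas phase lies 10.5 kcal/mol over the calculated value.

Do the bonds change together or one after the other? At the transition state, C9-C5 is further along than C5-H3, and at the transition state, N3-H3 and C5-H3 are about equally far along. As for the sequence of the two bonds to H3, the blind forecast that N3-H3 would change before C5-H3 along the path stays open: the calculation does not settle it. The forecast that the path would run in two stages does not hold: the path has a single stage.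

We return to C5-H3 and C9-C5 once more. 98% into the stretch of the path in which the bonds change, the electronic energy at B3LYP-D3(BJ)/def2-SVP in the gas phase stands at 29.9 kcal/mol above the minimum at the reactant end of the path; C5-H3 is 1.09 Å long (bond order 0.88), N3-H3 is 1.84 Å long (0.07), C9-C5 is 2.68 Å long (0.02). The point at 98% of that stretch is not the path's end: its energy stands 14.6 kcal/mol above the minimum at the product end of the path. The reaction comes out at a 15.3 kcal/mol reaction energy in electronic energy between the minima at the two ends of the path at B3LYP-D3(BJ)/def2-SVP in the gas phase.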